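`C/[C:6](=[CH:1]/[CH:3]=[N:7]/c1ccco1)[O:5][SiH:9](C)C>>C[C:6](/[CH:1]=[CH:3]\[N:7](c1ccco1)[SiH:9](C)C)=[O:5]`

`CC/[N:7]=[CH:3]/[CH:1]=[C:6](/C)[O:5][SiH:9](C)C>>CC[N:7](/[CH:3]=[CH:1]\[C:6](C)=[O:5])[SiH:9](C)C`

Read from left to right, both reactions drawn here are of one class: each is a 1,5-shift of a silyl group from oxygen to nitrogen.

The one change between the two structures is the group on N7: the 2-furyl member has a furan ring there, joined to N7 through the ring carbon next to the ring oxygen, and the ethyl member has an ethyl group. Everything else is the same in both. Each starting molecule is an open chain that runs O5, C6, C1, C3, N7. C6 carries a methyl group and has a double bond to C1, while C3 has a double bond to N7. That makes one end a silyl enol ether and the other end an imine. Si9 sits on O5 and carries two methyl groups and one hydrogen. In both reactions N7-Si9 forms and O5-Si9 breaks. C3-C1 rises to a double bond, C6-O5 rises to a double bond, N7-C3 drops to a single bond, and C1-C6 drops to a single bond. The changed group therefore sits directly on an atom that gains a bond. The products are ketones with O5 as the carbonyl oxygen on C6, and N7 carries three groups: C3, Si9 and the 2-furyl or ethyl group.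

The geometries come from B3LYP-D3(BJ)/def2-SVP for both levels; two barriers that lie 1.0 kcal/mol or less apart count as too close to call; a barrier means, for both members, the height above the reactant at its lowest located minimum; the barriers are told in electronic energy, in the gas phase.

For the 2-furyl member the barrier at M06-2X/def2-TZVP is 8.3 kcal/mol, for the ethyl member it is 3.3 kcal/mol; the ethyl member's is the lower by 5.0 kcal/mol.

The barriers at ωB97M-V/def2-TZVP are 7.0 kcal/mol for the 2-furyl member and 2.5 kcal/mol for the ethyl member; between the two lies a gap of 4.5 kcal/mol, the ethyl member being the lower.

From M06-2X/def2-TZVP to ωB97M-V/def2-TZVP the 2-furyl member's barrier moves by -1.3 kcal/mol and the ethyl member's by -0.8 kcal/mol; the ethyl member's barrier less the 2-furyl member's makes a gap of -5.0 kcal/mol before the change and of -4.5 kcal/mol after, a move of 0.5 kcal/mol.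

Among 72 counted pairs that 62 reactions of the class form, the same change of level moves a barrier by 1.3 kcal/mol in the median and a pair's gap by 0.4 kcal/mol, sizes without sign; eight of ten gaps move by 0.7 kcal/mol or less; among the 51 pairs with a called gap at M06-2X/def2-TZVP the order is the same at ωB97M-V/def2-TZVP for 50, the other way round for none and too close to call for 1; this pair is among those counted.

With a further pair of the class in view, the estimate of the gap at ωB97M-V/def2-TZVP is the gap at M06-2X/def2-TZVP, to within 0.7 kcal/mol in eight cases of ten; a single barrier is another matter: its median move, 1.3 kcal/mol, is at least twice the gap's, 0.4 kcal/mol; what is counted is how the change of level carries through a pair, not the error of either level.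

With 0.5 kcal/mol, the move of this pair's gap lies within the 0.7 kcal/mol that eight of ten keep; the order of the two holds, with the ethyl member the lower at M06-2X/def2-TZVP as at ωB97M-V/def2-TZVP.

How often such an estimate holds was counted on some computed cases of the class; for further cases it may hold less often.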